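The bonds to be made and broken, named by their atom labels, can be read from the drawn reaction: `C1CC([S@:4]([S:6][CH3:3])=[O:9])C1>>[CH2:3]=[S:6].C1CC([S:4][OH:9])C1`. The step drawn here, read from left to right, is a syn elimination of a thiosulfinate over five centres, giving a thiocarbonyl compound and a sulfenic acid. H3-O9 is the new bond on the product side; H3-C3 and S6-S4 are gone. The reactant is a methyl thiosulfinate: S4 carries O9 by a double bond, S6, and a cyclobutyl group, a ring of four carbons. S6 links S4 to the methyl carbon C3, which carries H3 and two further hydrogens. H3 passes from C3 to O9. Two molecules stand on the product side. One is thioformaldehyde, in which C3-S6 rises to a double bond and C3 is a methylene end. The other is the cyclobutyl sulfenic acid, in which S4-O9 drops to a single bond and O9 bears the former H3. S4 is drawn as a stereocentre in the reactant and carries no such mark in the acid. Electronic energies in the gas phase are used throughout; the geometries come from B3LYP-D3(BJ)/def2-SVP and stay the same at both levels; reaction energies are differences between the separate, relaxed molecules of the two sides. The reaction energy of this step is 22.5 kcal/mol at B3LYP-D3(BJ)/def2-SVP, 26.3 kcal/mol at ωB97M-V/def2-TZVP; that is a shift of +3.8 kcal/mol. Within the class, over 96 counted steps, the same change of level shifts the reaction energy by +4.5 kcal/mol in the median, by +2.8 kcal/mol to +6.2 kcal/mol in eight of ten; this step is among those counted and lies inside that span. For a further step in this class, add 4.5 kcal/mol to its reaction energy at B3LYP-D3(BJ)/def2-SVP to estimate the one at ωB97M-V/def2-TZVP, usually to within 1.7 kcal/mol (how far that span reaches from its median); it is the shift's spread that the margin measures: how near either level comes to the true value is another matter. Applied to this step, the rule turns 22.5 kcal/mol into 27.0 kcal/mol (plus 4.5 kcal/mol), against 26.3 kcal/mol at ωB97M-V/def2-TZVP; the difference, 0.7 kcal/mol, is inside the margin; if the 4.5 kcal/mol is left out, the gap comes to 3.8 kcal/mol.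

How often such an estimate holds was counted on some computed cases of the class; for further cases it may hold less often.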